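What can be read off the drawing before anything is computed? `O=[C:2]1[NH:9][CH2:8][C@@H:7]1O` is a four-membered ring of C2, N9, C8 and C7. C2 carries the carbonyl oxygen and has N9 and C7 as its ring neighbours. N9 bears one hydrogen. C7 carries the hydroxyl group, and C8 is a methylene group joining C7 to N9. The whole reaction is `O=[C:2]1[NH:9][CH2:8][C@@H:7]1O>>O=[C:2]=[NH:9].O[CH:7]=[CH2:8]`, and it gives `[NH:9]=[C:2]=O` and `[CH2:8]=[CH:7]O`. C7-C2 breaks and C8-N9 breaks, and these two ring bonds stand opposite each other. C7-C8 rises to a double bond, and N9-C2 rises to a double bond. In the drawn products the hydroxyl group still sits on C7, and the carbonyl oxygen still sits on C2. One fragment holds two cumulated double bonds, and the other holds one carbon-carbon double bond.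

A drawing gives no energy and no sequence, so what could be reasoned from it alone? The forecaster reasoned that the lone pair on N9 would be the driving electron source. It expected that pair to push into C2 as C8-N9 stretched. C8 should then acquire partial positive character. The forecaster thought the oxygen lone pair of the hydroxyl group would feed the forming bond between C7 and C8. It argued that C7-C2 would have no comparable help and would be the stronger bond. C8-N9 should therefore change earlier, and C7-C2 should lag. The forecaster reasoned that the barrier would have to pay for two sigma bonds at once. It assumed that reactant and products would lie close in energy, and that both bonds would be partly broken at the saddle point. The transition state should then lie roughly midway. The forecaster concluded that one saddle point and no intermediate would make the path a single stage.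

Four things have to be settled now: where the transition state lies, the height of the barrier, in what sequence the bonds change, and how many stages the path has. Two definitions come ahead of any number. Barriers are counted from the minimum at the reactant end of the path; unless something else is named they are given in electronic energy, in the gas phase, at B3LYP-D3(BJ)/def2-SVP. By bond order is meant the Wiberg bond order in the IAO basis.

Take a point on the climb. What do the two breaking ring bonds look like there? 24% into the stretch of the path in which the bonds change, the electronic energy at B3LYP-D3(BJ)/def2-SVP in the gas phase stands at 39.0 kcal/mol above the minimum at the reactant end of the path; C7-C2 is 1.57 Å long (bond order 0.84), C8-N9 is 2.04 Å long (0.69).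

One point settles nothing about the top of the path, so where is that top? The transition state lies at 50% of the stretch of the path in which the bonds change. The blind forecast that the transition state would be central holds: judged by how far the bond changes have come, the transition state is central.

How high does the top stand? The calculation gives a barrier of 50.1 kcal/mol in electronic energy above the minimum at the reactant end of the path at B3LYP-D3(BJ)/def2-SVP in the gas phase. Right beside that figure comes a barrier of 52.4 kcal/mol in electronic energy above the minimum at the reactant end of the path at ωB97M-V/def2-TZVP//B3LYP-D3(BJ)/def2-SVP in the gas phase. The blind forecast of 52.0 kcal/mol for the barrier in electronic energy above the minimum at the reactant end of the path at B3LYP-D3(BJ)/def2-SVP in the gas phase lies 1.9 kcal/mol over the calculated value and counts as a hit.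

Next comes the sequence, and for that both breaking bonds need a common yardstick. Where on the path does each one reach the midpoint of its change? C8-N9 is half changed at 38% of the stretch of the path in which the bonds change; C7-C2 is half changed at 58% of that stretch. At the transition state, C8-N9 is further along than C7-C2. The blind forecast that C8-N9 would change before C7-C2 along the path holds: along the path C7-C2 lags behind C8-N9.

How many stages does the path have? The forecast that the path would run in one stage holds: the path has a single stage.

One question is left: what remains of the two ring bonds beyond the saddle point? The place to look is the far side of the top, with the same two distances in view. 76% into the stretch of the path in which the bonds change, the electronic energy at B3LYP-D3(BJ)/def2-SVP in the gas phase stands at 39.4 kcal/mol above the minimum at the reactant end of the path; C7-C2 is 2.04 Å long (bond order 0.22), C8-N9 is 2.44 Å long (0.03). The point at 76% of that stretch is not the path's end: its energy stands 36.2 kcal/mol above the minimum at the product end of the path. The reaction comes to a reaction energy of 3.2 kcal/mol in electronic energy between the minima at the two ends of the path at B3LYP-D3(BJ)/def2-SVP in the gas phase.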